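What the forecaster had: the two sides of the reaction, the list of bonds that change, the level and the medium. It saw no number from the calculation.

The reaction as drawn is `[H]/N=[C:4](/C[NH:9][C:5](=O)O)[N:2](C)C>>[H]/N=[C:4]1/C[NH:9]1.C[N:2](C)[C:5](=O)O`. On the left, C4 carries N2 with its two methyl groups, a double bond to the imine nitrogen, and a methylene carbon. That methylene carbon leads to N9, and N9 sits on C5, which bears a carbonyl oxygen and a hydroxyl group. Two bonds break, N2-C4 and N9-C5, and two form, N2-C5 and N9-C4. On the right, C4, the methylene carbon and N9 make a three-membered ring with the imine still on C4, and the second product has N2 sitting on C5.

The forecaster reasoned that nothing in this arrangement would help. It thought the four reacting atoms would have to pass through a tight cycle with two bonds partly made and two partly broken. The forecaster argued that C4 would lose its conjugation with both nitrogens as N2 pulled away. It expected substitution at C5 to be costly because the dimethylamino group should be a poor nucleophile and C5 should be well stabilized by its oxygens and the nitrogen lone pair. The new three-membered ring with its exocyclic double bond should also cost energy, and the forecaster reasoned that the step should be clearly endothermic. The forecaster concluded that such a step would have a transition state resembling the products. It expected N9-C4 to be fairly far along at that point and N9-C5 to be considerably stretched. The forecaster guessed a figure for the barrier and for each of those two lengths, and it guessed that the transition state would be late.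

Now the calculation. For everything below, energies are given in electronic energy at ωB97M-V/def2-TZVP//B3LYP-D3(BJ)/def2-SVP in the gas phase, unless something else is named, and a barrier is counted from the minimum at the reactant end of the path.

How high is the climb? Keeping the structures of the saddle point and of the minima on both sides as B3LYP-D3(BJ)/def2-SVP gave them, the barrier in electronic energy above the minimum at the reactant end of the path in the gas phase is 88.8 kcal/mol at B3LYP-D3(BJ)/def2-SVP, 87.4 kcal/mol at M06-2X/def2-TZVP and 88.0 kcal/mol at ωB97M-V/def2-TZVP. The blind forecast of 52.0 kcal/mol for the barrier in electronic energy above the minimum at the reactant end of the path at ωB97M-V/def2-TZVP//B3LYP-D3(BJ)/def2-SVP in the gas phase was 36.0 kcal/mol too low.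

On to the geometry. At the saddle point N2, C4, N9 and C5 make a ring of four atoms. N9-C4 is the new bond that closes the small ring. Its target is N9-C4 at 1.41 Å at the product end of the path, and the optimised saddle point has N9-C4 at 1.59 Å at the transition state. The forecast of 1.85 Å for N9-C4 was 0.26 Å too long.

N9-C5 is the bond that breaks at the same nitrogen. The reactant has N9-C5 at 1.36 Å at the reactant end of the path, and the saddle point has N9-C5 at 1.64 Å at the transition state. The forecast of 1.95 Å for N9-C5 was 0.31 Å too long. Side by side, N9-C4 at the transition state, 1.59 Å, is shorter than N9-C5, 1.64 Å.

The two bonds at N2 come next. The reactant has N2-C4 at 1.38 Å at the reactant end of the path, and the saddle point has N2-C4 at 1.92 Å at the transition state. N2-C4 at the transition state, 1.92 Å, is longer than N9-C5, 1.64 Å. For the new bond at N2, the saddle point has N2-C5 at 1.58 Å at the transition state, and the product end has N2-C5 at 1.37 Å at the product end of the path. Against the other new bond, N2-C5 at the transition state, 1.58 Å, and N9-C4, 1.59 Å, are about the same.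

Lengths alone leave open how far each bond has come. For that question, charges are IAO charges and bond orders are Wiberg bond orders in the IAO basis, at B3LYP-D3(BJ)/def2-SVP. At the saddle point, the bond order of N2-C5 at the transition state, 0.75, is larger than that of N9-C4, 0.69, and the bond order of N2-C4 at the transition state, 0.42, is smaller than that of N9-C5, 0.65. The nitrogens are worth a look as well: N9 carries a charge of -0.34 e on N9 at the reactant end of the path and then a charge of -0.27 e on N9 at the transition state. N2 carries a charge of -0.18 e on N2 at the reactant end of the path and then a charge of -0.15 e on N2 at the transition state.

Now the progress of each bond, pair by pair. N9-C4 has covered 69% of the way to its product bond order, and N9-C5 has covered 46% of the way to its product bond order. At the transition state, N9-C4 is further along than N9-C5. N2-C5 has covered 63% of the way to its product bond order at the transition state, and N2-C4 has covered 64% of the way to its product bond order. At the transition state, N2-C4 and N2-C5 are about equally far along. Along the path N2-C4 and N9-C4 change together, and the path has a single stage. The four forming and breaking bonds have made 60% of their change in bond order on average at the transition state. The blind forecast that the transition state would be late holds: this is a late transition state.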